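Look at what the forecaster looked at, and at nothing else: `C[C:6](=[O:5])[SiH2:2]c1cccnc1>>C[C:6][O:5][SiH2:2]c1cccnc1`. The forecaster thought at once of the strong affinity of silicon for oxygen. As drawn, from left to right, this step is a 1,2-shift of silicon from carbon to oxygen in an acylsilane. What can you read off the drawing for yourself? Si2 carries two hydrogens and a pyridine ring, and on the left it is bonded to C6, the carbonyl carbon, which also bears a methyl group. On the right Si2 is bonded to O5 instead. So Si2-O5 forms, Si2-C6 breaks, and C6-O5 drops to a single bond. C6 ends up with two bonds, one to its methyl carbon and one to O5.

Now go back to that first thought and follow it through. The forecaster reasoned that the new silicon-oxygen bond would be much stronger than the silicon-carbon bond it replaces. It judged the loss of the carbonyl double bond and the creation of a divalent carbon to be costly. It concluded that the step would be uphill overall. Where does that put the saddle point? The forecaster inferred that an uphill step would have a late transition state. It pictured Si2-C6 stretched well beyond its normal length. It expected Si2-O5 to be fairly short already and still longer than in the product. The forecaster pictured silicon bridging C6 and O5 on the way across. It expected from that costly bridge the barrier of a slow but thermally accessible rearrangement.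

Now you can turn to the calculation, and you need its terms before any energy: the level is ωB97M-V/def2-TZVP//B3LYP-D3(BJ)/def2-SVP in the gas phase and the energies are given in electronic energy, unless something else is named; a barrier is counted from the minimum at the reactant end of the path. What does the step cost from one end to the other? The calculation gives a reaction energy of 25.4 kcal/mol in electronic energy between the minima at the two ends of the path at ωB97M-V/def2-TZVP//B3LYP-D3(BJ)/def2-SVP in the gas phase. And how high is the pass between those ends? The computed profile has a 26.9 kcal/mol barrier in electronic energy above the minimum at the reactant end of the path at ωB97M-V/def2-TZVP//B3LYP-D3(BJ)/def2-SVP in the gas phase. The blind forecast of 32.0 kcal/mol for the barrier in electronic energy above the minimum at the reactant end of the path at ωB97M-V/def2-TZVP//B3LYP-D3(BJ)/def2-SVP in the gas phase was 5.1 kcal/mol too high.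

Let us go to the geometry, starting with the bond that breaks. The path opens with Si2-C6 measuring 1.95 Å at the reactant end of the path and goes on to Si2-C6 measuring 2.09 Å at the transition state. The forecast of 2.35 Å for Si2-C6 was 0.26 Å too long. Now look at the new bond on the oxygen side. The optimised structure has Si2-O5 measuring 1.81 Å, on the way to Si2-O5 measuring 1.74 Å at the product end of the path. The blind forecast of 1.95 Å for Si2-O5 at the transition state was 0.14 Å too long, which counts as a hit.

What motion carries the molecule across the pass? The saddle point has a single imaginary frequency of 149i cm-1. Si2-O5 makes up 18% of the stretching of the two forming and breaking bonds in the imaginary mode, and Si2-C6 makes up 82% of the stretching of the two forming and breaking bonds in the imaginary mode.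

How far have the bonds come by then? You need one more convention for that question: by bond order is meant the Wiberg bond order in the IAO basis, by charge the IAO charge, at B3LYP-D3(BJ)/def2-SVP. The bond orders at the top come out as Si2-O5 with a bond order of 0.48 at the transition state, Si2-C6 with a bond order of 0.42 and C6-O5 with a bond order of 1.57. And what do the atoms of the bridge carry? Silicon starts as Si2 with a charge of 0.69 e at the reactant end of the path and goes on to Si2 with a charge of 0.94 e at the transition state. On the oxygen side you find O5 with a charge of -0.37 e at the reactant end of the path, then O5 with a charge of -0.45 e at the transition state. The carbon goes from C6 with a charge of 0.15 e at the reactant end of the path to C6 with a charge of 0.06 e at the transition state. Now put the bond orders against their full change from one end of the path to the other. Si2-O5 has made 69% of its change in bond order, and Si2-C6 has made 55% of its change in bond order. On average the two forming and breaking bonds stand at 62% of their change in bond order. The blind forecast that the transition state would be late holds: the saddle point is late.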